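I start at the reactant end of the path, with the two partners as drawn. The whole step is `C[O:8][C:3]Cl.COC(=O)c1ccc([SiH3:9])cc1>>COC(=O)c1ccc([SiH2:9][C@H:3](Cl)[O:8]C)cc1`. I read the left side. One partner is tiny: a methyl group on O8, O8 on C3, and C3 holding a chlorine. That makes two bonds at C3 and no hydrogen on it. The other partner is a six-membered aromatic ring with two groups on opposite ring positions. One is a methyl ester. The other is a silyl group, with Si9 carrying three hydrogens, and H9 is one of them.

Now the right side. C3 carries four different groups: the former H9, Si9, the chlorine and O8. Si9 keeps its ring and its other two hydrogens. The ester group is drawn alike on both sides, so I set it aside. I commit to the bookkeeping. C3-Si9 forms. C3-H9 forms. Si9-H9 breaks. That is two bonds forming and one breaking, all around three atoms. The step drawn here, read from left to right, is an insertion of a singlet carbene into the Si-H bond of a hydrosilane.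

I want numbers now, so I fix my terms once. Unless the sentence names something else, read every energy as electronic energy at B3LYP-D3(BJ)/def2-SVP in the gas phase and every barrier as measured from the complex of the two partners. Charges are IAO charges and bond orders are Wiberg bond orders in the IAO basis.

Where do C3, Si9 and H9 stand at the opening of the stretch? 1% into the stretch of the path in which the bonds change, the electronic energy at B3LYP-D3(BJ)/def2-SVP in the gas phase stands at 1.7 kcal/mol above the complex of the two partners; C3-Si9 is 2.81 Å long (bond order 0.10), C3-H9 is 2.51 Å long (0.02), Si9-H9 is 1.50 Å long (0.91).

I go on to the top of the climb. Where does the transition state lie? The transition state comes at 73% of the stretch of the path in which the bonds change.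

How high is it? The calculation gives a barrier that comes to 8.8 kcal/mol in electronic energy above the complex of the two partners at B3LYP-D3(BJ)/def2-SVP in the gas phase. Beside it stands a barrier that comes to 9.5 kcal/mol in electronic energy above the complex of the two partners at ωB97M-V/def2-TZVP//B3LYP-D3(BJ)/def2-SVP in the gas phase.

How far along are the three bonds at that saddle point? At the transition state the three forming and breaking bonds stand, on average, at 45% of their change in bond order; under 40% counts as early and over 60% as late, so it is central; the per cent of the stretch measures something else, the place on the way. The path has a single stage.

I turn to H9, the atom that the drawing takes from Si9 to C3. What do C3-H9, Si9-H9 and C3-Si9 look like near the close of the stretch? 98% into the stretch of the path in which the bonds change, the electronic energy at B3LYP-D3(BJ)/def2-SVP in the gas phase stands at 22.8 kcal/mol below the complex of the two partners; C3-Si9 is 1.92 Å long (bond order 0.80), C3-H9 is 1.14 Å long (0.88), Si9-H9 is 2.02 Å long (0.05). The path goes on beyond the point at 98% of that stretch: the energy there is still 35.7 kcal/mol above the minimum at the product end of the path. The calculation assigns the step a -58.5 kcal/mol reaction energy in electronic energy between the minima at the two ends of the path at B3LYP-D3(BJ)/def2-SVP in the gas phase.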